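`Fc1c(F)c(F)c(/[C:5]([CH:6]=[CH2:4])=[CH:10]/[CH:2]=[CH:11]\[CH3:8])c(F)c1F`

The pentafluorophenyl group stands on C5, next to C6, in the step `Fc1c(F)c(F)c(/[C:5]([CH:6]=[CH2:4])=[CH:10]/[CH:2]=[CH:11]\[CH3:8])c(F)c1F>>Fc1c(F)c(F)c([C:5](=[CH:6]/[CH3:4])/[CH:10]=[CH:2]\[CH:11]=[CH2:8])c(F)c1F`. On the left, C8 is a methyl carbon bonded to C11 and carrying H8, and C4 is a methylene end bonded to C6. Neither of these two reacting carbons bears the ring. H8-C8 breaks and H8-C4 forms. The drawn double bonds move along the chain: C8-C11, C2-C10 and C5-C6 rise to double bonds, while C11-C2, C10-C5 and C6-C4 drop to single bonds.

The step drawn here, read from left to right, is a [1,7]-sigmatropic hydrogen shift.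

The forecaster reasoned that the chain could curl into a helical shape and bring C8 close to C4. The forecaster pictured the hydrogen passing between the two ends in that shape. The forecaster judged that the pentafluorophenyl group should polarize the transition state slightly. It expected that group to neither raise nor lower the barrier much. For the reaction energy, the forecaster reasoned that the changes in alkene substitution were nearly balanced. It expected the step to run very slightly downhill.

For the energies of this step, the level is ωB97M-V/def2-TZVP//B3LYP-D3(BJ)/def2-SVP in the gas phase and the energies are given in electronic energy, unless something else is named; a barrier is counted from the reactant at its lowest located minimum. The calculation places the saddle point at a 28.4 kcal/mol barrier in electronic energy above the reactant at its lowest located minimum at ωB97M-V/def2-TZVP//B3LYP-D3(BJ)/def2-SVP in the gas phase. The blind forecast of 23.0 kcal/mol for the barrier in electronic energy above the reactant at its lowest located minimum at ωB97M-V/def2-TZVP//B3LYP-D3(BJ)/def2-SVP in the gas phase lies 5.4 kcal/mol under the calculated value.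

Other kinds of energy can be quoted for the same saddle point. Next comes a 26.0 kcal/mol barrier in electronic energy with zero-point energy above the reactant at its lowest located minimum at ωB97M-V/def2-TZVP//B3LYP-D3(BJ)/def2-SVP in the gas phase. The series continues with a 24.9 kcal/mol barrier in enthalpy above the reactant at its lowest located minimum at ωB97M-V/def2-TZVP//B3LYP-D3(BJ)/def2-SVP in the gas phase. The free-energy count opens with a 27.8 kcal/mol barrier in free energy (harmonic, 1 atm) above the reactant at its lowest located minimum at ωB97M-V/def2-TZVP//B3LYP-D3(BJ)/def2-SVP in the gas phase. A separate treatment of the low modes gives a 27.4 kcal/mol barrier in free energy (low modes after Grimme, 1 atm) above the reactant at its lowest located minimum at ωB97M-V/def2-TZVP//B3LYP-D3(BJ)/def2-SVP in the gas phase. A standard state names the reference pressure or concentration at which a free energy is quoted, and for dissolved species that reference is a concentration. With the concentration reference, the calculation arrives at a 27.8 kcal/mol barrier in free energy (harmonic, 1 M) above the reactant at its lowest located minimum at ωB97M-V/def2-TZVP//B3LYP-D3(BJ)/def2-SVP in the gas phase and at a 27.4 kcal/mol barrier in free energy (low modes after Grimme, 1 M) above the reactant at its lowest located minimum at ωB97M-V/def2-TZVP//B3LYP-D3(BJ)/def2-SVP in the gas phase.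

The zero of the count can also be moved. A second zero lies on the path itself, where the calculation places a 22.9 kcal/mol barrier in electronic energy above the minimum at the reactant end of the path at ωB97M-V/def2-TZVP//B3LYP-D3(BJ)/def2-SVP in the gas phase.

What remains is where the step leads. The step closes with a reaction energy of -1.3 kcal/mol in electronic energy between the minima at the two ends of the path at ωB97M-V/def2-TZVP//B3LYP-D3(BJ)/def2-SVP in the gas phase. Beside it stands a reaction energy of -1.1 kcal/mol in electronic energy between the minima at the two ends of the path at B3LYP-D3(BJ)/def2-SVP in the gas phase. The last count is a reaction energy of 0.6 kcal/mol in electronic energy between the separate, relaxed molecules of the two sides at ωB97M-V/def2-TZVP//B3LYP-D3(BJ)/def2-SVP in the gas phase. The blind forecast of -2.0 kcal/mol for the reaction energy in electronic energy between the separate, relaxed molecules of the two sides at ωB97M-V/def2-TZVP//B3LYP-D3(BJ)/def2-SVP in the gas phase lies 2.6 kcal/mol under the calculated value.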